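What happens when this azide meets this alkyne, and how high is the barrier?

Let us read the drawing carefully before any energy comes in: `N#CC[N:8]=[N+:9]=[N-:6].CC[C:4]#[C:5]C(=O)OC>>CC[c:4]1[n:6][n:9][n:8](CC#N)[c:5]1C(=O)OC`. Begin with the azide. Its chain of three nitrogens runs N8, N9, N6. N8 carries a methylene group, and that methylene carries the cyano group. N9, in the middle, bears the formal positive charge. N6, at the end of the chain, bears the formal negative charge and has no substituent.

Now the alkyne. Its triple bond joins C4 and C5. C4 carries an ethyl group. C5 carries a methyl ester, so the carbonyl carbon of the ester stands directly next to the triple bond. The two ends of the alkyne bear different groups, and the two ends of the azide differ as well, so two ways of joining them can be drawn. The product shows which one this step is about.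

In the drawn product, N8 is bonded to C5 and N6 is bonded to C4. The nitrogen with the cyanomethyl arm therefore stands next to the carbon with the ester, and the unsubstituted end nitrogen stands next to the carbon with the ethyl group. Counting round the new ring gives N8, N9, N6, C4, C5: five atoms, three of them nitrogen and two of them carbon. Walking round it once more, C4 keeps the ethyl group, C5 keeps the ester, N8 keeps the cyanomethyl arm, and N9 and N6 carry no substituent. Two bonds form, N8-C5 and N6-C4. Every atom of both reactants stays in the product, and the drawn product bears no formal charges.

No structure was relaxed in a solvent: each number there rests on single points at the gas-phase geometries and is set against the gas phase; energies are electronic, at B3LYP-D3(BJ)/def2-SVP, the barrier counted from the complex of the two partners; 0.5 kcal/mol or less counts as about the same. For this step the calculation finds a barrier of 20.8 kcal/mol in the gas phase. For acetonitrile, the conductor-like model leaves the barrier unchanged to the tenth of a kcal/mol; SMD lowers it by 0.4 kcal/mol: both count as about the same as in the gas phase. For toluene, the conductor-like model raises the barrier by 0.1 kcal/mol; SMD lowers it by 0.5 kcal/mol: both count as about the same as in the gas phase. Acetonitrile and toluene leave the barrier about where the other does, 0.1 kcal/mol apart, both in the conductor-like model. By charge is meant the IAO charge. The labelled atoms are the azide nitrogens N8, N9 and N6 and the alkyne carbons C4 and C5; at them N8-C5 and N6-C4 form, and the bond orders of N9-N6 and C5-C4 decrease. At the transition state the labelled atoms bear 0.32 e less charge, signs aside, than at the reactant end of the path. In every 100 steps computed alike whose labelled atoms bear over 0.10 e less charge, signs aside, at the transition state, acetonitrile in the conductor-like model lowers the barrier in 31, raises it in 31 and leaves it about the same in 38: this step belongs to the 38 with about the same barrier; in SMD acetonitrile leaves this step's barrier about the same.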